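Student: When the substrate and the propanal proline enamine react as in `C[C@H]1[C@]2(C(CCC(=O)[C@H]2[C@H](C)/[CH:3]=[N:4]/c2ccc(F)cc2)=C[C@H](O)C1)C.[C:9]([C@@H]1CCC[N:2]1/[CH:7]=[CH:6]/C)(=O)[OH:10]>>[C@H]1(C[C@@H](O)C=C2[C@]1([C@H]([C@@H]([C@@H:3]([C@@H:6](/[CH:7]=[N+:2]1\CCC[C@H]1[C:9]([O-:10])=O)C)[NH:4]c1ccc(cc1)F)C)C(CC2)=O)C)C`, how large is the barrier, and how far have C3-C6 and N4-H10 come at the transition state?

Tutor: Seeing only the structures, the forecaster thought of one cyclic event: C6 would attack C3 while the acid passed H10 to N4. The forecaster reasoned that protonation would make C3 strongly electrophilic and that N2 would push electron density through C7 into C6. The forecaster expected C3-C6 to have closed up at the transition state as it would for an enamine adding to an activated electrophile. It reasoned that negative charge developing on N4 would pull H10 from the acid, and it pictured H10 just past the midpoint between O10 and N4. The forecaster judged that acid activation and a well-organised cyclic arrangement should help the barrier. It expected penalties from the branched carbon next to C3, from the ring framework, from lost imine conjugation with the aryl ring and from charge separation. The forecaster guessed a figure for the barrier from that balance.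

As drawn, the step is an addition of a proline enamine to an imine.

Let us read the drawn structures patiently. In the reactants H10 is bonded to O10 of the proline carboxylic acid, C6 and C7 share the enamine double bond, and C3 and N4 share the imine double bond. In the product C3-C6 is a new bond, N4-H10 is a new bond, and H10-O10 is lost. C7-C6 falls to a single bond, C3-N4 falls to a single bond, and N2-C7 rises to a double bond. The drawing then has a positive formal charge on N2 and a negative one on O10.

Now to the calculation. The neural network potential OrbMol v2 gave both geometries and energies. Barriers count from the complex of both partners, in gas-phase electronic energy, save where noted. For this step the computation returns a barrier of 19.8 kcal/mol. The blind forecast of 13.0 kcal/mol for the barrier ended up 6.8 kcal/mol too low. The same step carries a 3.4 kcal/mol reaction energy between the two end minima. The path started from one starting conformer.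

Now the bonds. GFN2-xTB gave the bond orders, of Wiberg's kind. Around the reacting centres the computed structure has a C7-C6 bond order of 1.39 in the transition state, an N2-C7 bond order of 1.42 and a C3-N4 bond order of 1.36. The carboxyl group carries an O10-C9 bond order of 1.42.

The carbon-carbon bond comes next, with a C3-C6 distance of 1.58 Å at the product end. Beside that stand a C3-C6 bond order of 0.35 in the transition structure and C3-C6 measuring 2.21 Å at the saddle point. The guess of 2.10 Å for C3-C6 proved 0.11 Å too short.

Then the proton. The acid side has H10-O10 measuring 0.99 Å at the path's reactant end. Beside that stand H10-O10 measuring 1.61 Å at the saddle point and an H10-O10 bond order of 0.10. The nitrogen side has an N4-H10 length of 1.02 Å at the path's product end. With it go an N4-H10 bond order of 0.79 at the saddle and N4-H10 measuring 1.05 Å at the transition state. The guess of 1.25 Å for N4-H10 proved 0.20 Å too long. The potential aims to copy ωB97M-V with def2-TZVPD. The energy of the saddle point was lowered by three tenths of a kcal/mol, a correction fitted to DFT on similar steps.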